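`CCC[C:8]1=[C:6](C#N)[C:1](=[O:7])[C:2](=[O:5])[O:10]1>>CCC[C:8]([C:6](C#N)=[C:1]=[O:7])=[O:10].[C-:2]#[O+:5]`

`CC(C)O[C:8]1=[C:6](C#N)[C:1](=[O:7])[C:2](=[O:5])[O:10]1>>CC(C)O[C:8]([C:6](C#N)=[C:1]=[O:7])=[O:10].[C-:2]#[O+:5]`

Read from left to right, both reactions drawn here are of one class: each is a loss of carbon monoxide from a furan-2,3-dione to an alpha-oxoketene.

The single change between the two structures stands on C8: the propyl member carries a propyl group there, bonded through carbon, and the isopropoxy member carries an isopropoxy group, bonded through oxygen. The rest of the drawing is common to both. Each reactant is a five-membered ring of O10, C2, C1, C6 and C8. C2 bears the carbonyl oxygen O5, C1 bears the carbonyl oxygen O7, C6 bears a cyano group, and a double bond joins C6 and C8. In both members two bonds break, O10-C2 and C2-C1, and no new bond forms. C2 departs with O5 as carbon monoxide, one of the two products. In the open chain that remains, O10-C8 rises to a double bond, C1-C6 rises to a double bond, and C6-C8 drops to a single bond; in the carbon monoxide, C2-O5 rises to a triple bond. The changed group stands next to O10, which loses its bond to C2; C8 itself takes part in neither breaking bond. The other product is the alpha-oxoketene, in which C6 carries the cyano group, the ketene carbon C1 with O7, and the carbonyl carbon C8 with O10. That carbonyl is a ketone in the propyl member's product and an ester in the isopropoxy member's.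

The barriers are given in electronic energy, in the gas phase; a barrier means, for both members, the height above the reactant at its lowest located minimum; no lower barrier is named where the two lie within 1.0 kcal/mol; the energies at both levels rest on the geometries optimised at B3LYP-D3(BJ)/def2-SVP. The propyl member comes to a barrier of 28.5 kcal/mol at B3LYP-D3(BJ)/def2-SVP, the isopropoxy member to one of 20.2 kcal/mol; the isopropoxy member's is the lower by 8.3 kcal/mol. At B3LYP-D3(BJ)/def2-TZVP, the propyl member has a barrier of 24.6 kcal/mol and the isopropoxy member one of 17.2 kcal/mol; between the two lies a gap of 7.4 kcal/mol, the isopropoxy member being the lower. The change from B3LYP-D3(BJ)/def2-SVP to B3LYP-D3(BJ)/def2-TZVP moves the propyl member's barrier by -3.9 kcal/mol and the isopropoxy member's by -3.0 kcal/mol; the gap, the isopropoxy member's barrier less the propyl member's, goes from -8.3 kcal/mol to -7.4 kcal/mol: a move of 0.9 kcal/mol. Taking the counted pairs of the class together, 391 pairs of 284 reactions, a single barrier moves by a median of 3.5 kcal/mol, the gap of a pair by a median of 0.2 kcal/mol, signs left aside; eight of ten gaps stay within 0.7 kcal/mol; the order that is called at B3LYP-D3(BJ)/def2-SVP, in 226 pairs, stands at B3LYP-D3(BJ)/def2-TZVP in 209, is turned round in none and is too close to call in 17; the class's count takes in this pair too. Turning to a further pair of the class, the gap at B3LYP-D3(BJ)/def2-TZVP is estimated as the gap at B3LYP-D3(BJ)/def2-SVP, plus or minus 0.7 kcal/mol in eight cases of ten; a single barrier is another matter: its median move, 3.5 kcal/mol, is at least twice the gap's, 0.2 kcal/mol; these numbers are on the change of level alone, not on how true either level is. With 0.9 kcal/mol, the move of this pair's gap lies beyond the allowance of 0.7 kcal/mol; and the order stands: the lower barrier is the isopropoxy member's at B3LYP-D3(BJ)/def2-SVP and at B3LYP-D3(BJ)/def2-TZVP.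

How often such an estimate holds was counted on some computed cases of the class; for further cases it may hold less often.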